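`CC(=O)[N-:7][N+:4](C)=[CH2:3].C[C:5](C#N)=[CH2:6]`

The case turns on two new bonds: C3-C6 forms and N7-C5 forms. In the dipole `CC(=O)[N-:7][N+:4](C)=[CH2:3]`, C3 is a methylene carbon doubly bonded to the positively charged N4, and N7 is the negatively charged nitrogen that bears the acetyl group. In the alkene `C[C:5](C#N)=[CH2:6]`, C6 is the methylene end, while C5 carries a methyl and a cyano group. As drawn, C3-N4 drops to a single bond, and C6-C5 drops to a single bond as well. The product `CC(=O)[N:7]1[N:4](C)[CH2:3][CH2:6][C@:5]1(C)C#N` is a five-membered ring. The transition state located for this step has the endo shape.

What remains open is a matter of bookkeeping. How high is the barrier of this one saddle point? From which starting point is it counted? What does each level of theory make of the same geometries, and what does a surrounding medium do?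

A convention comes before any figure: barriers are counted from the separated molecules; unless something else is named they are given in electronic energy, in the gas phase, at ωB97M-V/def2-TZVP//B3LYP-D3(BJ)/def2-SVP. Under that convention the calculation gives a barrier in electronic energy above the separated molecules at ωB97M-V/def2-TZVP//B3LYP-D3(BJ)/def2-SVP in the gas phase that comes to 9.3 kcal/mol.

The count can begin from a second starting point. For the same saddle point the computed result is then a barrier in electronic energy above the complex of the two partners at ωB97M-V/def2-TZVP//B3LYP-D3(BJ)/def2-SVP in the gas phase that comes to 17.9 kcal/mol. At the level of the geometry itself, counted from the complex of the two partners the barrier in electronic energy at B3LYP-D3(BJ)/def2-SVP in the gas phase is 10.5 kcal/mol higher than counted from the separated molecules. The depth of the complex is no sharp number here: in a double-zeta basis close partners borrow each other's basis functions, and that lowers both the complex and the transition state by a few kcal/mol against the separated molecules.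

The next variable is the level of theory, with the structures left untouched. Set side by side, with the saddle point and the minima on both sides kept as optimised at B3LYP-D3(BJ)/def2-SVP, the barrier in electronic energy above the separated molecules in the gas phase comes to 1.8 kcal/mol at B3LYP-D3(BJ)/def2-SVP, 9.0 kcal/mol at M06-2X/def2-TZVP, 4.6 kcal/mol at ωB97X-D/def2-SVP, 8.9 kcal/mol at ωB97X-D/def2-TZVP and 9.3 kcal/mol at ωB97M-V/def2-TZVP. Each of these can also be stated as a shift against the level of the geometry. Within the same basis, in electronic energy in the gas phase, the change from B3LYP-D3(BJ)/def2-SVP to ωB97X-D/def2-SVP//B3LYP-D3(BJ)/def2-SVP raises the barrier, counted from the separated molecules, by 2.8 kcal/mol. For the same functional in the triple-zeta basis, in electronic energy in the gas phase, the change from B3LYP-D3(BJ)/def2-SVP to ωB97X-D/def2-TZVP//B3LYP-D3(BJ)/def2-SVP raises the barrier, counted from the separated molecules, by 7.1 kcal/mol. For the remaining functional with a shift of its own, in electronic energy in the gas phase, the change from B3LYP-D3(BJ)/def2-SVP to M06-2X/def2-TZVP//B3LYP-D3(BJ)/def2-SVP raises the barrier, counted from the separated molecules, by 7.1 kcal/mol.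

The medium is the final item that this study varies, through two continuum models. For the first of them, going from the gas phase to a conductor-like polarizable continuum model of toluene at B3LYP-D3(BJ)/def2-SVP, in electronic energy, moves the barrier, counted from the separated molecules, by 0.7 kcal/mol, which counts as about the same. For the second, going from the gas phase to a conductor-like polarizable continuum model of acetonitrile at B3LYP-D3(BJ)/def2-SVP, in electronic energy, raises the barrier, counted from the separated molecules, by 1.3 kcal/mol.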